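How high is the climb for `C[C:8](C)([CH3:1])[C@:5](C)(N)[OH:9]>>C[C:8](C)([OH:9])[C:5](C)(N)[CH3:1]`, and what does its transition state look like?

Let us start with what the forecaster could see, and what it could not. It could see the two structures, the list of bonds that change, the level and the medium. It could see no number from the calculation, so everything it said had to come from the drawings and from chemical reasoning.

Read the drawings with it. On the left, C8 carries two methyl groups and the methyl carbon C1, and it is bonded to C5. C5 carries a methyl group, an amino group and the hydroxyl oxygen O9. On the right, O9 sits on C8 and C1 sits on C5, while the two central carbons stay bonded to each other. C8-C1 breaks and C5-O9 breaks, while C5-C1 forms and C8-O9 forms.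

The forecaster reasoned that C1 and O9 would both bridge the two central carbons at once, in one concerted double migration. It expected this to be costly. It argued that a strong carbon-carbon bond and a strong carbon-oxygen bond would have to stretch a great deal and that the replacing bonds would be only partly formed. The forecaster thought the bridging methyl would have no lone pair or pi system to ease the bridging. The forecaster pictured a strongly distorted saddle. The forecaster reasoned that the two sides would be close in energy, mistakenly taking each to have one carbon bearing the amino group and one bearing the hydroxyl group, when on the left C5 bears both. The transition state should then sit near the middle of the path. The forecaster assumed that C8-C1 would be the longer and softer of the two breaking bonds and would stretch further than C5-O9. The forecaster concluded with one figure for the barrier and one length for each of those two bonds.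

Now to the calculation, and one convention comes along with it: unless something else is named, an energy here is an electronic energy at ωB97M-V/def2-TZVP on geometries from B3LYP-D3(BJ)/def2-SVP in the gas phase, and a barrier is counted from the minimum at the reactant end of the path. For the climb, the calculation gives a barrier in electronic energy above the minimum at the reactant end of the path at ωB97M-V/def2-TZVP//B3LYP-D3(BJ)/def2-SVP in the gas phase that comes to 99.6 kcal/mol. The blind forecast of 60.0 kcal/mol for the barrier in electronic energy above the minimum at the reactant end of the path at ωB97M-V/def2-TZVP//B3LYP-D3(BJ)/def2-SVP in the gas phase came out 39.6 kcal/mol too low. For the step from end to end, the computed result is a 0.7 kcal/mol reaction energy in electronic energy between the minima at the two ends of the path at ωB97M-V/def2-TZVP//B3LYP-D3(BJ)/def2-SVP in the gas phase.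

Next, the geometry. The reacting atoms form a ring of four atoms at the transition state. Take the two bonds that break: the path starts with C8-C1 measuring 1.54 Å at the reactant end of the path and C5-O9 measuring 1.44 Å. On the carbon side, the saddle point shows C8-C1 measuring 2.16 Å at the transition state. The forecast of 2.15 Å for C8-C1 came out 0.01 Å too short, which counts as a hit. On the oxygen side, the optimised structure has C5-O9 measuring 2.37 Å. The forecast of 1.95 Å for C5-O9 came out 0.42 Å too short. The two bonds that form appear as C5-C1 measuring 2.24 Å and C8-O9 measuring 2.12 Å. Their end points are C5-C1 measuring 1.53 Å at the product end of the path and C8-O9 measuring 1.42 Å.

Next come bond orders and charges, and the charges are IAO charges and the bond orders are of Wiberg's kind, in the IAO basis, at B3LYP-D3(BJ)/def2-SVP. The migrating oxygen shows O9 with a charge of -0.56 e at the reactant end of the path and O9 with a charge of -0.87 e at the transition state. The migrating methyl carbon shows C1 with a charge of -0.38 e at the reactant end of the path and C1 with a charge of -0.52 e at the transition state. Turning to the bonds, the bond order of C8-C1 at the transition state, 0.38, is larger than that of C5-O9, 0.08, and the bond order of C5-C1 at the transition state, 0.27, and that of C8-O9, 0.26, are about the same. Put as progress, C5-O9 has covered 94% of the way to its product bond order at the transition state, and C8-C1 has covered 62% of the way to its product bond order. On the forming side, C5-C1 has covered 27% of the way to its product bond order, and C8-O9 has covered 26% of the way to its product bond order. Along the path C5-O9 changes before C8-O9, and along the path C5-C1 lags behind C5-O9. The path has a single stage. The four forming and breaking bonds have made 52% of their change in bond order on average at the transition state. The blind forecast that the transition state would be central holds: this is a central transition state.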